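Vinyl member: `C=C[N:2]=[N+:1]=[N-:9].C[C:3](C(=O)C(F)(F)F)=[CH2:4]>>C=C[N:2]1[N:1]=[N:9][CH2:4][C@:3]1(C)C(=O)C(F)(F)F`. Ethyl member: `CC[N:2]=[N+:1]=[N-:9].C[C:3](C(=O)C(F)(F)F)=[CH2:4]>>CC[N:2]1[N:1]=[N:9][CH2:4][C@:3]1(C)C(=O)C(F)(F)F`. Each of the two reactions drawn here, read from left to right, is a 1,3-dipolar cycloaddition of an azide to an alkene.

Same in both members: the alkene partner, `[CH2:4]=[C:3](C)C(=O)C(F)(F)F`, and the three azide nitrogens N2, N1 and N9. The alkene is a ketone. C3 carries a methyl group and the carbonyl group with its trifluoromethyl group, and C4 is a bare methylene end. In the azide, N1 is the middle nitrogen, drawn with the formal plus charge; N9 is the end nitrogen, drawn with the formal minus charge; and N2 is the nitrogen that carries the substituent. Two bonds form, the same two in each member: N2-C3 and N9-C4. Nothing is drawn as breaking outright. C3-C4 drops to a single bond, N2-N1 drops to a single bond, and N1-N9 is drawn double on both sides of the arrow. The one change between the members is the group on N2: a vinyl group in the vinyl member, an ethyl group in the ethyl member. That group stands directly on N2, an atom that takes on a new bond. Each product is a five-membered ring of N2, N1, N9, C4 and C3. Its C3 carries the methyl group and the trifluoroacetyl group, with the configuration as drawn, and its N2 keeps the vinyl or ethyl group.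

Gaps of 1.0 kcal/mol or less are left uncalled; a barrier means, for both members, the height above the separated molecules; each structure is the one optimised in the gas phase, and the solvent model is laid on it by a single point; electronic energy and the level B3LYP-D3(BJ)/def2-SVP hold for every barrier here. The vinyl member comes to a barrier of 10.8 kcal/mol in the gas phase, the ethyl member to one of 9.1 kcal/mol; the gap is 1.7 kcal/mol, and the lower barrier is the ethyl member's. The barriers in a conductor-like polarizable continuum model of acetonitrile are 12.2 kcal/mol for the vinyl member and 11.0 kcal/mol for the ethyl member; the ethyl member's is the lower by 1.2 kcal/mol. With the change of medium the vinyl member's barrier moves by +1.4 kcal/mol and the ethyl member's by +1.9 kcal/mol: the gap (the ethyl member's barrier less the vinyl member's) goes from -1.7 kcal/mol to -1.2 kcal/mol and so moves by 0.5 kcal/mol. With 490 pairs of 505 reactions of this class counted, by size, the median move is 1.4 kcal/mol for a barrier and 0.5 kcal/mol for a gap, and eight gaps of ten move by 1.1 kcal/mol or less; 278 of the pairs have a gap that is called in the gas phase: in the conductor-like model of acetonitrile the order is kept in 228 of these, turned round in none and too close to call in 50; this pair is one of those counted. Turning to a further pair of the class, what the gap is in the gas phase serves as the estimate in the conductor-like model of acetonitrile, and 1.1 kcal/mol is what eight of ten keep within; a single barrier is another matter: its median move, 1.4 kcal/mol, is at least twice the gap's, 0.5 kcal/mol; the 1.1 kcal/mol comes from the spread of the gaps' moves and holds nothing of the error of the continuum model. With 0.5 kcal/mol, the move of this pair's gap lies within the 1.1 kcal/mol that eight of ten keep; the pair's order holds: the ethyl member has the lower barrier in the gas phase and in the conductor-like model of acetonitrile.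

How often such an estimate holds was counted on some computed cases of the class; for further cases it may hold less often.

The gas-phase barriers are better taken from ωB97M-V/def2-TZVP, which on the same geometries gives 18.0 kcal/mol for the vinyl member and 16.7 kcal/mol for the ethyl member.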